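`C/[N+:4]([O-:9])=[CH:7]/c1cccc(Cl)c1.C[C:3]#[CH:1]`

Two bonds have to be made: C7-C3 forms and O9-C1 forms. Nothing is broken outright. That much can be read off the structures, and it is worth checking against them atom by atom.

The one reactant is `C/[N+:4]([O-:9])=[CH:7]/c1cccc(Cl)c1`. Here N4 carries a formal positive charge, a methyl group and the negatively charged O9, and it is drawn with a double bond to C7, which bears one hydrogen and the chlorophenyl ring. The other reactant is `C[C:3]#[CH:1]`, where C1 is the end with the hydrogen and C3 is the carbon with the methyl group. The product is `C[N:4]1[O:9][CH:1]=[C:3](C)[C@H:7]1c1cccc(Cl)c1`. In it C7 is joined to C3 and O9 to C1, so a ring of five atoms closes: N4, O9, C1, C3, C7. As drawn, C7-N4 drops to a single bond, and the triple bond C3-C1 is a double bond in the product. The formal charges on N4 and O9 are gone.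

What the drawings leave open is the course of events. Do the two new bonds change together or one after the other? Where on the path does the transition state lie? How high is the barrier?

To speak of how far a bond has come, a yardstick has to be fixed: bond orders are Wiberg bond orders in the IAO basis and charges are IAO charges. To speak of energies, a convention is needed as well: the level is B3LYP-D3(BJ)/def2-SVP in the gas phase and the energies are given in electronic energy, unless something else is named; a barrier is counted from the complex of the two partners.

Begin at the reactant end, and look at the two gaps that have to close, carbon to carbon and oxygen to carbon. In the calculation, at 1% of the stretch of the path in which the bonds change the electronic energy at B3LYP-D3(BJ)/def2-SVP in the gas phase is 8.4 kcal/mol above the complex of the two partners, with C7-C3 at 2.70 Å (bond order 0.05), O9-C1 at 2.43 Å (0.07).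

The next thing to know is where the top of the profile stands. According to the computed path, the transition state comes at 41% of the stretch of the path in which the bonds change. The height has to be asked for separately. The climb comes out as a barrier of 19.9 kcal/mol in electronic energy above the complex of the two partners at B3LYP-D3(BJ)/def2-SVP in the gas phase. A sceptic wants a second opinion on the same geometries, and that is a barrier of 22.4 kcal/mol in electronic energy above the complex of the two partners at ωB97M-V/def2-TZVP//B3LYP-D3(BJ)/def2-SVP in the gas phase.

Now go past the top toward the product end, and look again at the same two distances and their bond orders. There, at 77% of the stretch of the path in which the bonds change the electronic energy at B3LYP-D3(BJ)/def2-SVP in the gas phase is 4.4 kcal/mol below the complex of the two partners, with C7-C3 at 1.81 Å (bond order 0.79), O9-C1 at 1.65 Å (0.82).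

One question is still open, that of the order of the two new bonds. Two points alone do not settle it; it takes the whole course of the bond orders. Followed in that way, along the path C7-C3 and O9-C1 change together.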